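`CCC(=O)[C:2]#[N+:8][S-:4].CS[CH:7]=[CH2:9]`

A synthetic chemist starts with the drawing. The left-hand partner is a small ethyl ketone whose carbonyl carbon sits on C2. C2 is triply bonded to N8, N8 bears the formal plus charge, and S4 at the end of the chain bears the formal minus charge. The right-hand partner is a vinyl sulfide: C7 carries a methylthio group through its sulfur, plus one hydrogen, while C9 is a bare methylene end. The ketone stands next to C2, and the sulfur of the methylthio group stands on C7.

The reaction as drawn is `CCC(=O)[C:2]#[N+:8][S-:4].CS[CH:7]=[CH2:9]>>CCC(=O)[C:2]1=[N:8][S:4][CH2:9][C@H:7]1SC`.

As drawn, from left to right, this step is a 1,3-dipolar cycloaddition of a nitrile sulfide to an alkene.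

Two bonds form, C2-C7 and S4-C9. C2 ends up joined to the carbon that holds the methylthio group, and S4 ends up joined to the methylene end. C2-N8 is drawn triple on the left and double on the right, and C7-C9 drops to a single bond. The formal charges on N8 and S4 are gone from the right-hand structure. The ketone stays on C2, the methylthio group stays on C7, and C7 is drawn as a stereocentre on the right. The product as drawn is a five-membered ring holding one nitrogen, one sulfur and three carbons.

For heights and distances I turn to the calculation. Here the level is B3LYP-D3(BJ)/def2-SVP in the gas phase and the energies are given in electronic energy, unless something else is named; a barrier is counted from the complex of the two partners. Throughout, by bond order is meant the Wiberg bond order in the IAO basis.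

Put a ruler on C2-C7 and S4-C9: at 2% of the stretch of the path in which the bonds change the electronic energy at B3LYP-D3(BJ)/def2-SVP in the gas phase is 6.3 kcal/mol above the complex of the two partners, with C2-C7 at 2.58 Å (bond order 0.06), S4-C9 at 3.09 Å (0.06).

How high is the top of the climb? The climb comes out as a 10.7 kcal/mol barrier in electronic energy above the complex of the two partners at B3LYP-D3(BJ)/def2-SVP in the gas phase, next to a 13.4 kcal/mol barrier in electronic energy above the complex of the two partners at ωB97M-V/def2-TZVP//B3LYP-D3(BJ)/def2-SVP in the gas phase.

Where does the transition state lie? The transition state lies at 33% of the stretch of the path in which the bonds change.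

How far have the bond changes come at that point? Judged by how far the bond changes have come at the transition state, 27% on average (under 40% early, over 60% late), the transition state is early; the per cent of the stretch says where it lies on the way, which is another measure. In the calculation, the path has a single stage.

Now turn again to C2-C7 and S4-C9: at 98% of the stretch of the path in which the bonds change the electronic energy at B3LYP-D3(BJ)/def2-SVP in the gas phase is 28.2 kcal/mol below the complex of the two partners, with C2-C7 at 1.54 Å (bond order 0.96), S4-C9 at 2.17 Å (0.88).

The point at 98% of that stretch is not the path's end: its energy stands 11.7 kcal/mol above the minimum at the product end of the path. The calculation gives a -39.9 kcal/mol reaction energy in electronic energy between the minima at the two ends of the path at B3LYP-D3(BJ)/def2-SVP in the gas phase. For steps of this kind the more reliable ωB97M-V/def2-TZVP puts the reaction energy about 10 kcal/mol lower than B3LYP-D3(BJ)/def2-SVP does, which would make it about -50 kcal/mol for this step.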